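The structures as drawn give the case: `C/[N:2]=[C:1](\c1ccncc1)[O:9][c:3]1ccccc1>>C[N:2]([C:1](c1ccncc1)=[O:9])[c:3]1ccccc1`. On the left, C1 carries a six-membered ring with one ring nitrogen, attached through the ring carbon opposite that nitrogen, and C1 is double-bonded to N2 and single-bonded to O9. N2 carries a methyl group. O9 links C1 to C3, and C3 is one carbon of an unsubstituted phenyl ring. Each of the two rings has six atoms, and neither takes part in the change of connectivity beyond C3 itself.

On the right, the same atoms are arranged differently. C1 still carries the nitrogen-containing ring, but it now has a double bond to O9 and a single bond to N2, so the product is an amide. N2 has become a tertiary nitrogen, bearing the methyl group, C1 and C3. O9 is a carbonyl oxygen with no second substituent.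

Reactant and product are isomers: no atom enters or leaves, and one molecule gives one molecule. What the drawings require is a transfer of the phenyl group from O9 to N2, with the group attached through C3 on both sides. Four bonds are involved. C3-N2 forms and C3-O9 breaks; O9-C1 rises to a double bond and C1-N2 drops to a single bond. The methyl group, the nitrogen-containing ring and the remaining five carbons of the phenyl ring keep their connections throughout. O9 and N2 are both bonded to C1 on each side of the arrow, so C3 passes between two atoms that are themselves joined through C1. The drawings fix the end points of this transfer; the path between them and its height are for the calculation.

Each number in a solvent rests on single points at the gas-phase geometries, in electronic energy at B3LYP-D3(BJ)/def2-SVP, and is set against the gas phase; the barrier is counted from the minimum at the reactant end of the path; up to 0.5 kcal/mol counts as about the same. The calculation finds a barrier of 40.6 kcal/mol in the gas phase. For acetonitrile, the conductor-like model lowers the barrier by 1.3 kcal/mol; SMD lowers it by 1.9 kcal/mol. For toluene, the conductor-like model lowers the barrier by 0.7 kcal/mol; SMD lowers it by 1.3 kcal/mol. Acetonitrile leaves the barrier 0.6 kcal/mol below where toluene leaves it, both in the conductor-like model. By charge is meant the IAO charge. The labelled atoms are C1, the carbon bearing the nitrogen-containing ring; N2, the nitrogen bearing the methyl group; O9, the oxygen that links C1 and C3 in the reactant; and C3, the phenyl carbon; at them C3-N2 forms, C3-O9 breaks, O9-C1 rises to a double bond and C1-N2 drops to a single bond. Signs aside, the labelled atoms bear about as much charge at the transition state as at the reactant end of the path. Of every 100 steps computed alike whose labelled atoms bear about as much charge, signs aside, at the transition state, acetonitrile in the conductor-like model lowers the barrier in 46, leaves it about the same in 36 and raises it in 18: this step is one of the 46 with the lower barrier; in SMD acetonitrile lowers this step's barrier.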